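The structures of `[CH:7]#[N+:8][CH2-:2].CCOC(=O)[CH:6]=[C:3](C)C>>CCOC(=O)[C@H:6]1[CH:7]=[N:8][CH2:2][C:3]1(C)C` put an ester group on C6 and two methyl groups on C3, the two carbons of the alkene double bond. In the other partner, C7 bears one hydrogen and a triple bond to N8, which carries the formal positive charge. C2 is a methylene end with the formal negative charge.

Which bonds change? Two bonds form, C7-C6 and C2-C3, while C6-C3 drops to a single bond and C7-N8 drops to a double bond. The product is drawn with a five-membered ring.

The step drawn here, read from left to right, is a 1,3-dipolar cycloaddition of a nitrile ylide to an alkene.

How high should the barrier be? The forecaster reasoned that a nitrile ylide is a high-energy dipole and that the intrinsic barrier should be small. It expected the ester group to make C3 electrophilic, and that should lower the barrier. The forecaster expected the two methyl groups on C3 to raise the barrier again. The forecaster judged the strong electronic match against that penalty.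

How far down should the step go? The forecaster reasoned that a weak pi bond and a reactive ylide would give way to two new carbon-carbon bonds and a stable cyclic imine. It expected a strongly downhill step, and it thought a five-membered ring would cost little.

Now the calculation. In what follows, energies are given in electronic energy at ωB97M-V/def2-TZVP//B3LYP-D3(BJ)/def2-SVP in the gas phase and a barrier is counted from the separated molecules, unless something else is named. The calculation finds a barrier that comes to 7.9 kcal/mol above the separated molecules, in electronic energy at ωB97M-V/def2-TZVP//B3LYP-D3(BJ)/def2-SVP in the gas phase. The blind forecast of 10.0 kcal/mol for the barrier in electronic energy above the separated molecules at ωB97M-V/def2-TZVP//B3LYP-D3(BJ)/def2-SVP in the gas phase proved 2.1 kcal/mol too high.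

What does the kind of energy do to that figure? Zero-point energy is the vibrational energy that a molecule keeps even in its lowest state. That term brings a barrier that comes to 9.4 kcal/mol above the separated molecules, in electronic energy with zero-point energy at ωB97M-V/def2-TZVP//B3LYP-D3(BJ)/def2-SVP in the gas phase. Enthalpy comes next, with a barrier that comes to 8.7 kcal/mol above the separated molecules, in enthalpy at ωB97M-V/def2-TZVP//B3LYP-D3(BJ)/def2-SVP in the gas phase. Then free energy enters, with a barrier that comes to 21.8 kcal/mol above the separated molecules, in free energy (harmonic, 1 atm) at ωB97M-V/def2-TZVP//B3LYP-D3(BJ)/def2-SVP in the gas phase. Treating the low modes after Grimme gives a barrier that comes to 22.1 kcal/mol above the separated molecules, in free energy (low modes after Grimme, 1 atm) at ωB97M-V/def2-TZVP//B3LYP-D3(BJ)/def2-SVP in the gas phase. Changing the standard state gives a barrier that comes to 19.9 kcal/mol above the separated molecules, in free energy (harmonic, 1 M) at ωB97M-V/def2-TZVP//B3LYP-D3(BJ)/def2-SVP in the gas phase and a barrier that comes to 20.2 kcal/mol above the separated molecules, in free energy (low modes after Grimme, 1 M) at ωB97M-V/def2-TZVP//B3LYP-D3(BJ)/def2-SVP in the gas phase.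

Where does the count start? The two partners can also be taken as a complex at the reactant end of the path. That zero yields a barrier that comes to 12.4 kcal/mol above the complex of the two partners, in electronic energy at ωB97M-V/def2-TZVP//B3LYP-D3(BJ)/def2-SVP in the gas phase. With the low modes after Grimme it yields a barrier that comes to 15.3 kcal/mol above the complex of the two partners, in free energy (low modes after Grimme, 1 atm) at ωB97M-V/def2-TZVP//B3LYP-D3(BJ)/def2-SVP in the gas phase. Counted from the complex of the two partners the barrier in electronic energy at B3LYP-D3(BJ)/def2-SVP in the gas phase is 6.0 kcal/mol higher than counted from the separated molecules. One caution: in a basis of this size each partner borrows the other's basis functions once the two are close, which lowers the complex and the transition state by a few kcal/mol against the separated molecules (basis-set superposition).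

Where does the step lead? The path shows a reaction energy of -67.5 kcal/mol between the minima at the two ends of the path, in electronic energy at ωB97M-V/def2-TZVP//B3LYP-D3(BJ)/def2-SVP in the gas phase. The geometry method has a reaction energy of -58.1 kcal/mol between the minima at the two ends of the path, in electronic energy at B3LYP-D3(BJ)/def2-SVP in the gas phase. The step also carries a reaction energy of -72.5 kcal/mol between the separate, relaxed molecules of the two sides, in electronic energy at ωB97M-V/def2-TZVP//B3LYP-D3(BJ)/def2-SVP in the gas phase. The blind forecast of -60.0 kcal/mol for the reaction energy in electronic energy between the separate, relaxed molecules of the two sides at ωB97M-V/def2-TZVP//B3LYP-D3(BJ)/def2-SVP in the gas phase proved 12.5 kcal/mol too high.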